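`COC(=O)c1ccc([C@@H:9]2[CH:8]=[CH:5][CH2:2][S@@:7](=O)[O:6]2)cc1`

The ring to watch has six atoms: C9, C8, C5, C2, S7 and O6, closed by the bond from O6 back to C9. The step as drawn: `COC(=O)c1ccc([C@@H:9]2[CH:8]=[CH:5][CH2:2][S@@:7](=O)[O:6]2)cc1>>COC(=O)c1ccc(/[CH:9]=[CH:8]/[CH:5]=[CH2:2])cc1.O=[S:7]=[O:6]`. As drawn, from left to right, this step is a retro-hetero-Diels-Alder loss of sulfur dioxide from a sultine to a diene.

Left side, one molecule: the sultine, whose ring holds sulfur and oxygen next to each other and one carbon-carbon double bond, C5-C8. Right side, two molecules: the diene, a chain of four carbons running C9, C8, C5, C2, and sulfur dioxide, built on S7 and O6. Two bonds break, C2-S7 and C9-O6, and each of them is a ring bond. No bond appears between atoms that were apart in the reactant. What is new on the product side are double bonds between neighbours: C2-C5 rises to a double bond, C8-C9 rises to a double bond, and O6-S7 rises to a double bond. C5-C8 drops to a single bond.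

At the reacting atoms: C9 bears a benzene ring with a methyl ester in the para position, and it is a stereocentre. S7 is a stereocentre as well, with an oxygen outside the ring joined by a double bond; that oxygen is the second one of sulfur dioxide. C2 is a ring methylene and ends as the methylene end of the diene. C8-C9 is drawn trans in the diene.

In this class one molecule becomes two; everything here is at B3LYP-D3(BJ)/def2-SVP in the gas phase, the geometries and harmonic frequencies too; each reaction energy is the difference between the separate, relaxed molecules of the two sides: what the product side has, less what the reactant side has; 298.15 K, every species an ideal gas at 1 atm. The electronic reaction energy of this step, 9.1 kcal/mol, becomes -6.6 kcal/mol in free energy: the correction amounts to -15.7 kcal/mol. The entropy term alone comes to -13.6 kcal/mol: two molecules move and turn freely where one did, and what was vibration is now free motion; beside the entropy term stands -2.1 kcal/mol of zero-point energy and thermal enthalpy. Over 8,144 computed steps of every class in which one molecule becomes two (up to 24 non-hydrogen atoms), the middle one of the corrections is -15.1 kcal/mol; four in five stay between -17.1 kcal/mol and -13.3 kcal/mol; for a similar step of a class not counted here: take 15.1 kcal/mol off its electronic reaction energy; margin 2.0 kcal/mol. That margin comes from the steps counted, most of which lose a small molecule, and does not hold for every class: many steps that split a molecule take off about 18 kcal/mol. Narrowed to this class (326 counted steps) the median correction is -16.3 kcal/mol and four in five fall between -17.0 kcal/mol and -15.7 kcal/mol; this step's own correction lies at the upper end of that range. On a further step of the class the estimate of the reaction energy in free energy is its electronic reaction energy less 16.3 kcal/mol, give or take 0.7 kcal/mol, that range's farthest reach from its median; a margin here is on the correction alone, not on the reaction energy's own accuracy. Worked on this step, the rule by the count of molecules gives -6.0 kcal/mol; computed: -6.6 kcal/mol; 0.6 kcal/mol apart, inside the count's margin of 2.0 kcal/mol. Worked with the class's median, 9.1 kcal/mol less 16.3 kcal/mol comes to -7.2 kcal/mol, 0.6 kcal/mol from the computed -6.6 kcal/mol, inside the class's margin of 0.7 kcal/mol; on this step neither rule is the closer.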